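`COC(=O)[CH:3]=[N+:6]=[N-:8].CCO[C:1]#[CH:5]`

The question: how high is the barrier of the step below, and what becomes of that number when the level of theory changes on the same geometries?

The diazo carbon C3 carries one hydrogen and a methyl ester group and is joined to N6, which is joined to the terminal nitrogen N8. In the alkyne, C1 carries the ethoxy group through its oxygen, and C5, the other end of the triple bond, carries a hydrogen. The step as drawn is `COC(=O)[CH:3]=[N+:6]=[N-:8].CCO[C:1]#[CH:5]>>CCO[C:1]1=[CH:5][N:8]=[N:6][C@H:3]1C(=O)OC`.

The step drawn here, read from left to right, is a 1,3-dipolar cycloaddition of a diazo compound to an alkyne.

Two bonds form, C3-C1 and N8-C5, so a ring of five atoms closes: C1, C5, N8, N6 and C3. C3-N6 drops to a single bond, and C1-C5, a triple bond in the alkyne, is drawn double in the product. C3 keeps its hydrogen and its ester group, and C1 keeps its ethoxy group. At the transition state the reacting atoms form a ring of five atoms, and the carbonyl group on C3 is s-cis: its oxygen stands on the same side of its bond to C3 as the double bond C3-N6.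

Three things are open. How high does the saddle point stand above the two starting molecules? How far does that height move from one level of theory to another? And where does the step end?

One saddle point can be quoted as several numbers, all correct, and a convention has to come first. Read every energy as electronic energy at ωB97M-V/def2-TZVP on geometries from B3LYP-D3(BJ)/def2-SVP in the gas phase unless the sentence names something else, and every barrier as measured from the separated molecules.

On that footing the calculation arrives at a barrier in electronic energy above the separated molecules at ωB97M-V/def2-TZVP//B3LYP-D3(BJ)/def2-SVP in the gas phase that comes to 19.3 kcal/mol.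

Now the level of theory, with the structures left untouched. Side by side, the barrier in electronic energy above the separated molecules in the gas phase, always with the saddle point and the minima on both sides as optimised at B3LYP-D3(BJ)/def2-SVP, comes to 15.5 kcal/mol at B3LYP-D3(BJ)/def2-SVP, 19.5 kcal/mol at M06-2X/6-311+G(d,p), 21.7 kcal/mol at M06-2X/def2-TZVP, 20.4 kcal/mol at ωB97X-D/6-311+G(d,p) and 19.3 kcal/mol at ωB97M-V/def2-TZVP.

Each of these can also be set against the level that produced the geometries. For the first comparison, in electronic energy in the gas phase, the change from B3LYP-D3(BJ)/def2-SVP to M06-2X/6-311+G(d,p)//B3LYP-D3(BJ)/def2-SVP raises the barrier, counted from the separated molecules, by 4.0 kcal/mol. Taking the comparison on, in electronic energy in the gas phase, the change from B3LYP-D3(BJ)/def2-SVP to M06-2X/def2-TZVP//B3LYP-D3(BJ)/def2-SVP raises the barrier, counted from the separated molecules, by 6.2 kcal/mol. In the last such comparison, in electronic energy in the gas phase, the change from B3LYP-D3(BJ)/def2-SVP to ωB97X-D/6-311+G(d,p)//B3LYP-D3(BJ)/def2-SVP raises the barrier, counted from the separated molecules, by 4.9 kcal/mol.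

That leaves the end of the step, the closed ring.

The step has a reaction energy in electronic energy between the minima at the two ends of the path at B3LYP-D3(BJ)/def2-SVP in the gas phase that comes to -46.0 kcal/mol.

It also has a reaction energy in electronic energy between the minima at the two ends of the path at ωB97M-V/def2-TZVP//B3LYP-D3(BJ)/def2-SVP in the gas phase that comes to -50.3 kcal/mol.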